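`C/[CH:6]=[CH:4]/[N-:2][N+:1]#[C:7]c1ccco1`

Let us start with the left-hand structure and with what sits where. A furan ring sits on C7, joined through a ring carbon next to its oxygen. A methyl group sits on C6, and C6 is double-bonded to C4. You have the whole step here, with its labels: `C/[CH:6]=[CH:4]/[N-:2][N+:1]#[C:7]c1ccco1>>C[C@H:6]1[CH:4]=[N:2][N:1]=[C:7]1c1ccco1`. Read along the chain on the left and you meet C7, N1, N2, C4 and C6, five atoms in a row. C7 and N1 are joined by a triple bond, N1 carries a formal positive charge and N2 a formal negative charge. C4 carries one hydrogen, and so does C6. The structure on the right holds a ring of five atoms, with no formal charge left on it.

Now compare the two sides, and you can name what changes. C7-C6 forms, and it is the one new bond you have to draw. N2-C4 rises to a double bond. C4-C6 drops to a single bond. C7-N1 is triple on the left and double on the right. C6 carries the methyl group on the right as well, and it is now a stereocentre. The step drawn here, read from left to right, is a 1,5-electrocyclisation of an N-vinyl nitrile imine.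

To follow the path you need two conventions. Unless something else is named, barriers are counted from the minimum at the reactant end of the path and given in electronic energy, in the gas phase, at B3LYP-D3(BJ)/def2-SVP. For the bonds, by bond order is meant the Wiberg bond order in the IAO basis. Along the path the bonds change in one stage.

Keep your eye on C7 and C6, the two atoms of the new bond. At 1% of the stretch of the path in which the bonds change, the electronic energy at B3LYP-D3(BJ)/def2-SVP in the gas phase is 12.9 kcal/mol above the minimum at the reactant end of the path, with C7-C6 at 2.70 Å (bond order 0.13). Where does the transition state lie? The transition state comes at 30% of the stretch of the path in which the bonds change. How high does it stand? The calculation gives a 15.9 kcal/mol barrier above the minimum at the reactant end of the path, in electronic energy at B3LYP-D3(BJ)/def2-SVP in the gas phase. Beside that value stands an 11.8 kcal/mol barrier above the minimum at the reactant end of the path, in electronic energy at ωB97M-V/def2-TZVP//B3LYP-D3(BJ)/def2-SVP in the gas phase. Is that transition state early or late? Early or late is judged here by the bond order: the forming bond has come 25% of its way at the transition state (early under 40%, late over 60%), which makes it early; the place on the way, in per cent of the stretch, is a second measure. And where on the stretch is C7-C6 half changed? C7-C6 is half changed at 50% of the stretch of the path in which the bonds change.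

Then look at C7-C6 once more. At 96% of the stretch of the path in which the bonds change, the electronic energy at B3LYP-D3(BJ)/def2-SVP in the gas phase is 11.8 kcal/mol below the minimum at the reactant end of the path, with C7-C6 at 1.65 Å (bond order 0.93). From the point at 96% of that stretch the energy has 26.1 kcal/mol yet to fall to the minimum at the product end of the path. For the whole step the calculation has a -37.9 kcal/mol reaction energy between the minima at the two ends of the path, in electronic energy at B3LYP-D3(BJ)/def2-SVP in the gas phase. B3LYP-D3(BJ)/def2-SVP puts this step's reaction energy too high: on the same geometries ωB97M-V/def2-TZVP gives -49.8 kcal/mol.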